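`C[CH:4]=[C:8]=O.Clc1ccccc1[CH:3]=[O:1]`

As drawn, the reacting carbon C4 of methylketene, `C[CH:4]=[C:8]=O`, carries a methyl group and one hydrogen and is doubly bonded to C8. C8 is in turn doubly bonded to an oxygen atom and carries no other group. The partner, `[O:1]=[CH:3]c1ccccc1Cl`, is ortho-chlorobenzaldehyde. Its aldehyde carbon C3 carries one hydrogen and a benzene ring and is doubly bonded to the oxygen O1. The chlorine sits on the ring carbon next to the one that bears C3. With labels, the two molecules are `C[CH:4]=[C:8]=O` and `Clc1ccccc1[CH:3]=[O:1]`, and the whole change reads `C[CH:4]=[C:8]=O.Clc1ccccc1[CH:3]=[O:1]>>C[C@@H:4]1[C:8](=O)[O:1][C@@H:3]1c1ccccc1Cl`.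

The two molecules join at two places. C4-C3 forms, between the methyl-bearing carbon of methylketene and the aldehyde carbon. C8-O1 forms, between the central carbon of methylketene and the aldehyde oxygen. C4-C8 drops to a single bond. C3-O1 drops to a single bond. The atoms C4, C8, O1 and C3 then make up a ring, joined in that order.

The product, `C[C@@H:4]1[C:8](=O)[O:1][C@@H:3]1c1ccccc1Cl`, is a four-membered cyclic ester. The oxygen that methylketene brought in stays on C8 as a carbonyl oxygen outside the ring, while O1 is the ring oxygen, bonded to both C8 and C3. The methyl group ends up on C4, which keeps its hydrogen. The chlorophenyl ring ends up on C3, which also keeps its hydrogen, and the chlorine stays on the same ring carbon. C3 and C4 are neighbours in the ring, and each is drawn as a stereocentre with its configuration specified.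

This reaction's class has a card, which rests on 40 reactions of our own computing; each is, as drawn, a [2+2] cycloaddition of a ketene with a carbonyl compound to a beta-lactone, and has a path that joins its two ends; all of them pair a monosubstituted ketene with an aromatic aldehyde; the same holds of this reaction, which is not one of them. The level is ωB97M-V/def2-TZVP//B3LYP-D3(BJ)/def2-SVP in the gas phase, the energies are electronic, and a barrier counts from the separated molecules. The card's barriers have a median of 19.0 kcal/mol, which is the card's estimate for this reaction; eight of ten lie between 12.4 kcal/mol and 24.0 kcal/mol. With each member left out in turn, the median of the others misses its barrier by 3.7 kcal/mol on the mean and comes within two kcal/mol for 30% of them. This reaction's calculated barrier is 22.1 kcal/mol. Against the card's middle eight tenths this barrier lies inside the span. The estimate came out 3.1 kcal/mol too low, a miss smaller than the card's mean error of 3.7 kcal/mol. At the saddle point, for C4-C3 the card's middle eight tenths run from 2.45 Å to 2.60 Å; the median of all, 2.54 Å, is the estimate; the calculated length, 2.42 Å, lies 0.12 Å from it; for C8-O1 the card's middle eight tenths run from 1.62 Å to 1.78 Å; the median of all, 1.70 Å, is the estimate; the calculated length, 1.74 Å, lies 0.04 Å from it. C4-C3 is the longer of the two forming bonds in the card's estimate and in the calculation alike. The saddle point is early, judged by how far the bond changes have come.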